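Look at the dipole as drawn, `CC(=O)/[CH:6]=[N+:5](\C)[CH2-:9]`. Its middle atom N5 carries a methyl group and a formal positive charge. C6 bears an acetyl group and a hydrogen, and it is double-bonded to N5. C9 is a bare methylene end with the formal negative charge. The other molecule, `C=CC[CH:2]=[CH2:7]`, has two double bonds, and one of them takes part: C2 carries the allyl chain, and its neighbour C7 is an unsubstituted terminal carbon. The second double bond stays as drawn in every product.

One way of joining the two molecules is `CC(=O)/[CH:6]=[N+:5](\C)[CH2-:9].C=CC[CH:2]=[CH2:7]>>C=CC[C@H:2]1[C@H:6](C(C)=O)[N:5](C)[CH2:9][CH2:7]1`. Two bonds form on every path, and the ring drawn in each product has five atoms. The dipole ends can pair with the alkene carbons in two ways. In the bonded pairing, C6-C2 and C9-C7 form, which puts the two substituted carbons next to each other in the ring; the product is `C=CC[C@@H:2]1[CH2:7][CH2:9][N:5](C)[C@H:6]1C(C)=O` for exo and `C=CC[C@H:2]1[CH2:7][CH2:9][N:5](C)[C@H:6]1C(C)=O` for endo. In the apart pairing, C6-C7 and C9-C2 form, which places C7 between the two substituted carbons; the product is `C=CC[C@@H:2]1[CH2:7][C@@H:6](C(C)=O)[N:5](C)[CH2:9]1` for exo and `C=CC[C@@H:2]1[CH2:7][C@H:6](C(C)=O)[N:5](C)[CH2:9]1` for endo. Endo means that the allyl group points to the side of the dipole's middle atom, and exo means that it points away. All four transition states are s-cis, with the carbonyl oxygen on the same side of its bond to C6 as the double bond to N5. That makes four paths from the same two molecules: exo substituted carbons bonded, endo substituted carbons bonded, exo substituted carbons apart and endo substituted carbons apart.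

The forecaster reasoned that the bare end C9 would suit C2 and that the acetyl-bearing C6 would go best with the open terminal carbon C7. It reasoned that the C6-C2 pairing would press the acetyl group and the allyl chain against each other on adjacent carbons, and that this should raise the barrier for both exo and endo. The forecaster expected that exo would sit slightly below endo in the apart pairing. It judged that the endo arrangement of the bonded pairing would sit highest of all.

The level is ωB97M-V/def2-TZVP//B3LYP-D3(BJ)/def2-SVP in the gas phase, the energies are given in electronic energy and a barrier is counted from the separated molecules, unless something else is named. On the four barriers, the blind forecast that the barriers would rise in the order the exo substituted carbons apart path, the endo substituted carbons apart path, the exo substituted carbons bonded path and the endo substituted carbons bonded path stays open: the calculation does not settle it: in rising order of the barrier in electronic energy above the separated molecules at ωB97M-V/def2-TZVP//B3LYP-D3(BJ)/def2-SVP in the gas phase: the exo substituted carbons bonded path, 4.3 kcal/mol, and the endo substituted carbons apart path, 4.5 kcal/mol, and the exo substituted carbons apart path, 4.8 kcal/mol, and the endo substituted carbons bonded path, 5.1 kcal/mol, about the same.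

Set the bonded exo path beside the apart endo path: the barrier in electronic energy above the separated molecules at ωB97M-V/def2-TZVP//B3LYP-D3(BJ)/def2-SVP in the gas phase of the exo substituted carbons bonded path and that of the endo substituted carbons apart path lie 0.2 kcal/mol apart, which counts as about the same. The exo substituted carbons bonded path and the endo substituted carbons apart path lie too close to name a winner. The two exo paths can stand side by side as well: the barrier in electronic energy above the separated molecules at ωB97M-V/def2-TZVP//B3LYP-D3(BJ)/def2-SVP in the gas phase of the exo substituted carbons bonded path and that of the exo substituted carbons apart path lie 0.5 kcal/mol apart, which counts as about the same. The two bonded paths give a third comparison: the barrier in electronic energy above the separated molecules at ωB97M-V/def2-TZVP//B3LYP-D3(BJ)/def2-SVP in the gas phase of the exo substituted carbons bonded path and that of the endo substituted carbons bonded path lie 0.8 kcal/mol apart, which counts as about the same.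

Now the transition states themselves. Charges are IAO charges and bond orders are Wiberg bond orders in the IAO basis, at B3LYP-D3(BJ)/def2-SVP. Start with the pairing that joins C6 to C2: C9-C7 at the transition state of the exo substituted carbons bonded path, 2.25 Å, is shorter than C6-C2, 2.54 Å, and C6-C2 at the transition state of the endo substituted carbons bonded path, 2.52 Å, is longer than C9-C7, 2.22 Å. The other pairing joins C6 to C7 and C9 to C2: C6-C7 at the transition state of the exo substituted carbons apart path, 2.45 Å, is longer than C9-C2, 2.29 Å, and C6-C7 at the transition state of the endo substituted carbons apart path, 2.44 Å, is longer than C9-C2, 2.26 Å. The transition state is early in all four paths.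

Next come the two alkene carbons, C7 and C2. The exo structure of the bonded pairing shows a charge of -0.30 e on C7 at the transition state of the exo substituted carbons bonded path and a charge of -0.14 e on C2. Its endo counterpart shows a charge of -0.31 e on C7 at the transition state of the endo substituted carbons bonded path and a charge of -0.13 e on C2. In the apart pairing, the same two atoms show a charge of -0.30 e on C7 at the transition state of the exo substituted carbons apart path and a charge of -0.15 e on C2. The endo structure of that pairing shows a charge of -0.31 e on C7 at the transition state of the endo substituted carbons apart path and a charge of -0.15 e on C2.

Now the products. The calculation has a reaction energy on the exo substituted carbons bonded path of -62.3 kcal/mol in electronic energy between the separate, relaxed molecules of the two sides at ωB97M-V/def2-TZVP//B3LYP-D3(BJ)/def2-SVP in the gas phase. The endo counterpart comes with a reaction energy on the endo substituted carbons bonded path of -60.4 kcal/mol in electronic energy between the separate, relaxed molecules of the two sides at ωB97M-V/def2-TZVP//B3LYP-D3(BJ)/def2-SVP in the gas phase. In the other pairing stands a reaction energy on the exo substituted carbons apart path of -61.6 kcal/mol in electronic energy between the separate, relaxed molecules of the two sides at ωB97M-V/def2-TZVP//B3LYP-D3(BJ)/def2-SVP in the gas phase. Its endo counterpart comes with a reaction energy on the endo substituted carbons apart path of -60.7 kcal/mol in electronic energy between the separate, relaxed molecules of the two sides at ωB97M-V/def2-TZVP//B3LYP-D3(BJ)/def2-SVP in the gas phase.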